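Straight off the drawing, `[H]/N=[C:7](/[NH:2][N:5]=O)[CH3:9]>>O=[N:5][CH3:9].N=[C:7]=[NH:2]`: C7 carries the methyl carbon C9, a doubly bonded nitrogen with one hydrogen on it, and N2, while N2 carries one hydrogen and the nitroso nitrogen N5, which has a double bond to its oxygen.

A carbon-nitrogen bond forms, a carbon-carbon bond breaks, a nitrogen-nitrogen bond breaks and a carbon-nitrogen single bond becomes a double bond: this pattern the step shares with the other members of its class, steps that start from one molecule, all from a public data set, all recomputed at one level.

In the steps of one class the same bonds change and the same ones share an atom; the members have at most 9 non-hydrogen atoms.

The reactant is a single open-chain molecule, acetamidine with a nitroso group on N2. It has just two carbons: C7, the centre with three heavy neighbours, and C9, a methyl carbon with three hydrogens. The drawing shows no formal charge on the reactant or on either product.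

Now the bonds. C9 starts out on a carbon and ends up on a nitrogen: the C9-C7 bond breaks and C9-N5 forms, in the same step. On the other side of the chain, the N2-N5 bond breaks, which separates the nitroso group from N2, and N2-C7 rises to a double bond. The atoms involved are C9, C7, N2 and N5, and at the saddle point they form a ring of four atoms.

One molecule gives two. New in `[CH3:9][N:5]=O`, nitrosomethane, is the bond that gives N5 the methyl group, so N5 now bears C9 and its oxygen. In `N=[C:7]=[NH:2]`, carbodiimide, C7 is bonded only to its two nitrogens, by two double bonds, and N2 bears one hydrogen.

In this class one molecule passes through the saddle point; level, geometries and harmonic frequencies: B3LYP-D3(BJ)/def2-SVP; an ideal gas, 298.15 K, 1 atm; barriers count from the minimum at the reactant end of the path.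

A Gibbs free energy of activation adds to the electronic barrier the changes in zero-point energy, thermal enthalpy and, times minus the temperature, entropy.

A correction of -5.0 kcal/mol leads from this step's barrier of 79.0 kcal/mol in electronic energy to 74.0 kcal/mol in free energy.

By itself the entropy term is -0.8 kcal/mol: on one molecule's way to the saddle point, translation and nearly all rotation stay as they were.

The class is counted over 55 steps: their median correction is -2.7 kcal/mol, and four in five of them fall between -4.3 kcal/mol and -1.0 kcal/mol; the step told here lies under that range.

On a further step of the class take 2.7 kcal/mol off the electronic barrier and keep a margin of 1.7 kcal/mol: that held in at least four of five counted steps.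

For this step the median correction gives 76.3 kcal/mol, the computed barrier 74.0 kcal/mol: a gap of 2.3 kcal/mol, outside the margin.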